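What the forecaster could see was the pair of drawn structures, the list of bonds that change, and the method to be used. What it could not see was any energy, any length or any bond order from the calculation itself.

The starting material is `N[CH:1]([CH:2]=[O:9])[C:8](=O)O`. C1 carries an amino group, the aldehyde carbon C2 and the carboxyl carbon C8. The product is `N/[CH:1]=[CH:2]/[O:9][C:8](=O)O`, where C8 sits on O9. Reading one drawing against the other, C1-C8 breaks and C8-O9 forms. C1-C2 rises to a double bond, and C2-O9 drops to a single bond. The carboxyl group therefore walks from carbon to oxygen across the three atoms C1, C2 and O9, and the reacting atoms form a ring of four atoms at the transition state.

The forecaster reasoned that a shift through such a small ring has no good orbital pathway, so it expected the climb to be costly. It thought the substituents would ease the cost somewhat. In the forecaster's view the amino group would feed electron density toward C1 as C1-C8 weakens. The forecaster argued that the two oxygens on C8 could spread charge over the migrating group. The forecaster pictured the saddle point as something like an ion pair kept together in the ring, and it reasoned that the barrier should sit below what an unassisted shift would cost. On the geometry, the forecaster assumed that bond breaking and bond making would go on within one event. The forecaster thought the migrating carbon should lie roughly midway between C1 and O9, so it expected a central transition state. It expected the breaking carbon-carbon contact to be the longer of the two distances, since the forecaster judged that the carbon-oxygen bond being made would end as the shorter bond.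

Now to the optimised structures, beginning with the bond that has to go. The reactant geometry has C1-C8 measuring 1.54 Å at the reactant end of the path, and the saddle point has C1-C8 measuring 2.17 Å at the transition state. The forecast of 2.12 Å for C1-C8 is 0.05 Å shorter than the calculated value and counts as a hit. The new contact comes next: the saddle point shows C8-O9 measuring 1.87 Å, against C8-O9 measuring 1.37 Å at the product end of the path. For this distance, the blind forecast of 1.98 Å for C8-O9 at the transition state is 0.11 Å longer than the calculated value and counts as a hit.

The motion over the top is the next thing to ask about. The saddle point carries a single imaginary frequency of 751i cm-1, and within that mode C8-O9 makes up 62% of the stretching of the two forming and breaking bonds in the imaginary mode.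

Lengths alone do not tell how much bonding is left, and bond orders are the tool for that. A word on definitions: charges are IAO charges and bond orders are Wiberg bond orders in the IAO basis, at B3LYP-D3(BJ)/def2-SVP. The computed structure has a C1-C8 bond order of 0.32 at the transition state and a C8-O9 bond order of 0.41. The two bonds in the backbone show a C1-C2 bond order of 1.32 and a C2-O9 bond order of 1.44. Expressed as progress, C1-C8 has covered 66% of the way to its product bond order, while C8-O9 has covered 41% of the way to its product bond order. Across the pair, the two forming and breaking bonds have made 54% of their change in bond order on average. As to where the saddle point lies along the way, the blind forecast that the transition state would be central holds: the saddle point is central.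

The charges on the migrating carbon and its two partners can be read in the same scheme. C8 goes from a charge of 0.52 e on C8 at the reactant end of the path to a charge of 0.56 e on C8 at the transition state. C1 goes from a charge of -0.12 e on C1 at the reactant end of the path to a charge of -0.20 e on C1 at the transition state, and O9 from a charge of -0.33 e on O9 at the reactant end of the path to a charge of -0.40 e on O9 at the transition state.

That leaves the energies. The convention is this: unless something else is named, an energy here is an electronic energy at M06-2X/def2-TZVP on geometries from B3LYP-D3(BJ)/def2-SVP in the gas phase, and a barrier is counted from the minimum at the reactant end of the path. The two ends of the path are separated by a 2.3 kcal/mol reaction energy in electronic energy between the minima at the two ends of the path at M06-2X/def2-TZVP//B3LYP-D3(BJ)/def2-SVP in the gas phase. Getting the carboxyl group across the ring costs a barrier of 64.7 kcal/mol in electronic energy above the minimum at the reactant end of the path at M06-2X/def2-TZVP//B3LYP-D3(BJ)/def2-SVP in the gas phase. The blind forecast of 42.0 kcal/mol for the barrier in electronic energy above the minimum at the reactant end of the path at M06-2X/def2-TZVP//B3LYP-D3(BJ)/def2-SVP in the gas phase lies 22.7 kcal/mol under the calculated value.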